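Look first at the diene `[CH2:6]=[CH:1][C:7](=[CH2:8])C`. Its methyl group sits on C7, an inner diene carbon joined to C1 and to the methylene end C8. In `[CH2:6]=[CH:1][C:7](=[CH2:8])F` fluorine takes that same place on C7. The partner in both reactions is the aldehyde `[O:9]=[CH:2]Cc1c(F)c(F)c(F)c(F)c1F`, which carries a pentafluorophenylmethyl group on its carbonyl carbon C2.

Drawn in full with labels, the methyl member is `C[C:7]([CH:1]=[CH2:6])=[CH2:8].Fc1c(F)c(F)c(C[CH:2]=[O:9])c(F)c1F>>C[C:7]1=[CH:1][CH2:6][O:9][C@@H:2](Cc2c(F)c(F)c(F)c(F)c2F)[CH2:8]1`. Two bonds form, C8-C2 and C6-O9, and they close a ring of six atoms. The varied group stands on an atom that gains no new bond, next to C8, which gains one.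

What should that one change do? The forecaster reasoned that the pentafluorophenylmethyl group makes the carbonyl electron-poor. It reasoned that the barrier should fall as the diene becomes richer in electrons. A methyl group on C7 was thought to donate weakly and to enrich C8 for its attack on C2. Fluorine was expected to give from its lone pair as well and to withdraw more strongly overall, which should leave a poorer nucleophile. The forecaster concluded that the methyl member would have the lower barrier, and it guessed a size for that gap.

Unless something else is named, barriers are counted from the separated molecules and given in electronic energy, in the gas phase, at ωB97M-V/def2-TZVP//B3LYP-D3(BJ)/def2-SVP. The members are compared by their exo transition states, and the endo ones are left out. The blind forecast that the methyl member would have the lower barrier does not hold: the barrier in electronic energy above the separated molecules at ωB97M-V/def2-TZVP//B3LYP-D3(BJ)/def2-SVP in the gas phase for the fluoro member, 24.7 kcal/mol, is lower than that for the methyl member, 25.8 kcal/mol. As for the size of the gap, the blind forecast of 2.0 kcal/mol for the gap by which the methyl member would lie below the other, both barriers taken in electronic energy above the separated molecules at ωB97M-V/def2-TZVP//B3LYP-D3(BJ)/def2-SVP in the gas phase, came out 3.1 kcal/mol too large. In the calculation, the barrier in electronic energy above the separated molecules at ωB97M-V/def2-TZVP//B3LYP-D3(BJ)/def2-SVP in the gas phase of the fluoro member lies 1.1 kcal/mol below that of the methyl member. Beside these numbers the calculation also has a 20.2 kcal/mol barrier in electronic energy above the separated molecules at B3LYP-D3(BJ)/def2-SVP in the gas phase for the methyl member. The other member shows a 19.2 kcal/mol barrier in electronic energy above the separated molecules at B3LYP-D3(BJ)/def2-SVP in the gas phase for the fluoro member.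

What do the transition states look like? The bond to ask about is C8-C2, on the carbon next to C7. Then comes C6-O9, at the other end of the diene. By bond order is meant the Wiberg bond order in the IAO basis, by charge the IAO charge, at B3LYP-D3(BJ)/def2-SVP. The two members are about the same in the share of its change in bond order that C8-C2 has made, the share of its change in bond order that C6-O9 has made, the charge on C6, the charge on C2 and the charge on O9, all at the transition state.

Where does the step end? Each product keeps its group on C7, now double-bonded to C1. For the energy of the whole step, the reaction energy in electronic energy between the separate, relaxed molecules of the two sides at ωB97M-V/def2-TZVP//B3LYP-D3(BJ)/def2-SVP in the gas phase for the methyl member, -28.2 kcal/mol, and that for the fluoro member, -28.9 kcal/mol, are about the same.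

One atom remains. C8 stands beside the varied group, and it is the carbon that gains the bond to C2. The charge on C8 at the transition state of the methyl member, -0.30 e, is more positive than that at the transition state of the fluoro member, -0.35 e.

Does the charge on C8 go along with the barrier here?

In this pair the lower barrier in electronic energy above the separated molecules at ωB97M-V/def2-TZVP//B3LYP-D3(BJ)/def2-SVP in the gas phase goes with the more negative charge on C8 at the transition state.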